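How high is the barrier of this step, and what does its transition state look like: `CC[N:3]=[N+:7]=[N-:8].COCC[C:1]#[CH:6]>>CC[n:3]1[n:7][n:8][cH:6][c:1]1CCOC`?

On the two structures alone, the forecaster reasoned that neither molecule would be strongly polarized. It reasoned that the remote ether oxygen of the methoxyethyl chain would exert scant electronic influence on the triple bond. The interaction should then rest mainly on orbital overlap between two weakly matched frontier orbitals.

Before we follow that thought further, let us read what is drawn, slowly, because everything else hangs on it.

As drawn, from left to right, this step is a 1,3-dipolar cycloaddition of an azide to an alkyne.

Partner A is `CC[N:3]=[N+:7]=[N-:8]`, which bears N3, N7 and N8, and partner B is `[CH:6]#[C:1]CCOC`, which bears C1 and C6.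

Look at the two ends of each molecule. N3 carries the ethyl group and bonds to C1, the alkyne carbon that carries the methoxyethyl chain. N8 stands at the other end of the three nitrogens and bonds to C6, the terminal carbon with its hydrogen. Two bonds form, N3-C1 and N8-C6, and the five atoms N3, N7, N8, C6 and C1 end up in one ring.

Now back to the forecast. The forecaster reasoned that the ethyl group on N3 and the chain on C1 would push against each other, and that this would stretch N3-C1 at the transition state. It expected N8-C6 to be the shorter contact, with N8 reaching the open terminal carbon C6. Both contacts should stay far from their final ring lengths. It expected the transition state to sit at a central point of the path. Substantial reorganisation should have begun there, while the stabilisation of the product should not yet be expressed. For the barrier, the forecaster argued that the main cost would come from distorting both linear partners toward the ring, and that tightening the complex into a cyclic arrangement would add a small entropic penalty.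

Now the calculation. Take the bond at the substituted end: the optimised saddle point has N3-C1 measuring 2.24 Å at the transition state. The forecast of 2.30 Å for N3-C1 came out 0.06 Å too long, which counts as a hit. At the terminal carbon, the same structure has N8-C6 measuring 2.12 Å. The forecast of 2.15 Å for N8-C6 came out 0.03 Å too long, which counts as a hit. Set side by side, N8-C6 at the transition state, 2.12 Å, is shorter than N3-C1, 2.24 Å. For scale, look at the finished ring, which has N3-C1 measuring 1.37 Å at the product end of the path and N8-C6 measuring 1.36 Å.

Lengths give one view of the transition state, and bond orders give another. Bond orders are Wiberg bond orders in the IAO basis and charges are IAO charges, at B3LYP-D3(BJ)/def2-SVP. The two new contacts show an N3-C1 bond order of 0.25 at the transition state and an N8-C6 bond order of 0.33. The old bonds of the azide chain and the alkyne show an N3-N7 bond order of 1.47, an N7-N8 bond order of 2.08 and a C1-C6 bond order of 2.53.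

How far have the new bonds come? N3-C1 has made 20% of its change in bond order, and N8-C6 has made 24% of its change in bond order. On average the two forming bonds stand at 22% of their change in bond order, with a synchronicity of 0.91 at the transition state. At the transition state, N8-C6 and N3-C1 are about equally far along. On the place of the saddle point along the path, the blind forecast that the transition state would be central does not hold: this is an early transition state. The path runs in one stage.

Energies come next, and they need a convention: unless something else is named, an energy here is a free energy (low modes after Grimme, 1 atm) at ωB97M-V/def2-TZVP on geometries from B3LYP-D3(BJ)/def2-SVP in the gas phase and a barrier is counted from the complex of the two partners. From one end of the path to the other, the calculation gives a -63.3 kcal/mol reaction energy between the minima at the two ends of the path, in free energy (low modes after Grimme, 1 atm) at ωB97M-V/def2-TZVP//B3LYP-D3(BJ)/def2-SVP in the gas phase.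

Reaching the saddle point has a price for each molecule: the electronic distortion energy of partner A at B3LYP-D3(BJ)/def2-SVP in the gas phase, 19.0 kcal/mol, is larger than that of partner B, 9.0 kcal/mol. The two distorted partners meet with an electronic interaction energy of -13.7 kcal/mol between the two distorted partners at the transition state at B3LYP-D3(BJ)/def2-SVP in the gas phase.

Last comes the number you asked for. On the geometries optimised at B3LYP-D3(BJ)/def2-SVP, the saddle point's and those of the minima on both sides, the barrier in free energy (low modes after Grimme, 1 atm) above the complex of the two partners in the gas phase comes to 21.7 kcal/mol at B3LYP-D3(BJ)/def2-SVP, 20.1 kcal/mol at B3LYP-D3(BJ)/6-31G(d), 22.2 kcal/mol at PBE0-D3(BJ)/def2-TZVP, 26.9 kcal/mol at ωB97X-D/def2-TZVP and 25.4 kcal/mol at ωB97M-V/def2-TZVP. The blind forecast of 27.0 kcal/mol for the barrier in free energy (low modes after Grimme, 1 atm) above the complex of the two partners at ωB97M-V/def2-TZVP//B3LYP-D3(BJ)/def2-SVP in the gas phase came out 1.6 kcal/mol too high, which counts as a hit.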